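`Cl[C:4]#[N+:8][O-:5].C[Si](C)(C)/[CH:1]=[CH:7]\C`

Two bonds have to be made: C4-C7 forms and O5-C1 forms. No bond of either molecule is broken outright. The partners are `Cl[C:4]#[N+:8][O-:5]`, in which C4 carries the chlorine and O5 the formal negative charge, and `C[Si](C)(C)/[CH:1]=[CH:7]\C`, in which C1 carries the trimethylsilyl group and C7 the methyl group.

What happens to the bonds that lie between the new ones? As drawn, C4-N8 drops to a double bond and C7-C1 drops to a single bond. The result is `C[Si](C)(C)[C@H:1]1[O:5][N:8]=[C:4](Cl)[C@H:7]1C`, a ring in which O5 is bonded to the silyl-bearing carbon and the chlorine-bearing carbon to the methyl-bearing one.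

What shape does the saddle point have? The reacting atoms C1, O5, N8, C4 and C7 form a ring of five atoms there. The saddle point and the minima on both sides were optimised at B3LYP-D3(BJ)/def2-SVP in the gas phase; each other level is a single point on those structures.

How high is the barrier, and how does its value depend on the level that is asked? A convention is needed here: the level is B3LYP-D3(BJ)/def2-SVP in the gas phase and the energies are given in electronic energy, unless something else is named; a barrier is counted from the separated molecules.

What comes out where the structures were found? The optimised structures yield a 1.2 kcal/mol barrier in electronic energy above the separated molecules at B3LYP-D3(BJ)/def2-SVP in the gas phase.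

What does the triple-zeta basis set give with the same functional? The single points lead to a 4.4 kcal/mol barrier in electronic energy above the separated molecules at B3LYP-D3(BJ)/def2-TZVP//B3LYP-D3(BJ)/def2-SVP in the gas phase.

And the other functional with that basis set? The answer is a 5.2 kcal/mol barrier in electronic energy above the separated molecules at PBE0-D3(BJ)/def2-TZVP//B3LYP-D3(BJ)/def2-SVP in the gas phase.

How is the product placed against the separate reactants? At the geometry's own level the calculation finds a reaction energy of -52.6 kcal/mol in electronic energy between the separate, relaxed molecules of the two sides at B3LYP-D3(BJ)/def2-SVP in the gas phase. Next stands a reaction energy of -48.4 kcal/mol in electronic energy between the separate, relaxed molecules of the two sides at B3LYP-D3(BJ)/def2-TZVP//B3LYP-D3(BJ)/def2-SVP in the gas phase. The third value is a reaction energy of -56.0 kcal/mol in electronic energy between the separate, relaxed molecules of the two sides at PBE0-D3(BJ)/def2-TZVP//B3LYP-D3(BJ)/def2-SVP in the gas phase.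

What are the shifts of the barrier against the geometry's own level? In electronic energy in the gas phase, the change from B3LYP-D3(BJ)/def2-SVP to B3LYP-D3(BJ)/def2-TZVP//B3LYP-D3(BJ)/def2-SVP raises the barrier, counted from the separated molecules, by 3.2 kcal/mol. In electronic energy in the gas phase, the change from B3LYP-D3(BJ)/def2-SVP to PBE0-D3(BJ)/def2-TZVP//B3LYP-D3(BJ)/def2-SVP raises the barrier, counted from the separated molecules, by 4.0 kcal/mol.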